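`N[CH:7]([N:3]=O)[CH2:5][CH3:9]`

Four atoms, N3, C7, C5 and C9, make up the ring of reacting atoms at the saddle point of this step. In the reactant `N[CH:7]([N:3]=O)[CH2:5][CH3:9]` three of them lie along a chain: C7 carries the amino group and the nitroso nitrogen N3, C5 is the neighbouring methylene carbon, and C9 is the terminal methyl carbon. The products are the enamine `N[CH:7]=[CH2:5]` and nitrosomethane `O=[N:3][CH3:9]`. Reading one side of the equation against the other gives the changes. The methyl carbon leaves its chain, so C5-C9 breaks. The nitroso group leaves the carbon that bears the amino group, so C7-N3 breaks. The two departing fragments join, and C9-N3 forms. What remains of the chain is a fragment of two carbons, in which C7-C5 rises to a double bond. One molecule thus gives two, by handing a methyl group across to nitrogen within a ring of four atoms.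

A barrier for such a step is always a barrier at some level of theory. The saddle point and the minima on both sides were optimised once, and every other level named below is a single-point energy on those structures. How high is the climb from the reactant minimum? What does the dispersion term contribute to it? What does going to another level do to the number? For the convention of all energies that follow, the level is B3LYP-D3(BJ)/def2-SVP in the gas phase and the energies are given in electronic energy, unless something else is named; a barrier is counted from the minimum at the reactant end of the path.

The shifts come before the barriers. As for the dispersion correction, at B3LYP-D3(BJ)/def2-SVP, in electronic energy, the D3(BJ) dispersion term moves the barrier, counted from the minimum at the reactant end of the path, by 0.3 kcal/mol, which counts as about the same. For the remaining level, set against B3LYP-D3(BJ)/def2-SVP, M06-2X/def2-TZVP//B3LYP-D3(BJ)/def2-SVP raises the barrier, counted from the minimum at the reactant end of the path, by 6.7 kcal/mol, both in electronic energy in the gas phase.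

The reaction energy takes the levels in the same sequence. At the geometry's own level the computed value is a 16.0 kcal/mol reaction energy in electronic energy between the minima at the two ends of the path at B3LYP-D3(BJ)/def2-SVP in the gas phase. Leaving the dispersion term away gives a 14.3 kcal/mol reaction energy in electronic energy between the minima at the two ends of the path at B3LYP/def2-SVP//B3LYP-D3(BJ)/def2-SVP in the gas phase. The third level yields a 17.6 kcal/mol reaction energy in electronic energy between the minima at the two ends of the path at M06-2X/def2-TZVP//B3LYP-D3(BJ)/def2-SVP in the gas phase.

There remain the barriers themselves: keeping the structures of the saddle point and of the minima on both sides as B3LYP-D3(BJ)/def2-SVP gave them, the barrier in electronic energy above the minimum at the reactant end of the path in the gas phase is 67.1 kcal/mol at B3LYP-D3(BJ)/def2-SVP, 67.4 kcal/mol at B3LYP/def2-SVP and 73.9 kcal/mol at M06-2X/def2-TZVP.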